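Which bonds change in this step, and how far does its barrier depend on the kind of calculation used? In `C[C:7]#[N+:9][O-:4].O=C1C=CC(=O)[CH:5]=[C:8]1Cl>>C[C:7]1=[N:9][O:4][C@:8]2(Cl)C(=O)C=CC(=O)[C@H:5]12`, a methyl group sits on C7 of acetonitrile oxide; in the chloroquinone a chlorine sits on C8 and a hydrogen on C5, and each of these two ring carbons has a carbonyl carbon as its neighbour. The step drawn here, read from left to right, is a 1,3-dipolar cycloaddition of a nitrile oxide to an alkene. Acetonitrile oxide is drawn with C7 triply bonded to N9 and N9 singly bonded to O4, with a formal positive charge on N9 and a formal negative charge on O4. The chloroquinone is a six-membered ring with two carbonyl groups opposite each other and two carbon-carbon double bonds. C5-C8 is the double bond that carries the chlorine. The other double bond, between two ring carbons that each bear a hydrogen, is drawn unchanged on both sides. Two bonds form: C7-C5 joins the nitrile carbon to the hydrogen-bearing alkene carbon, and O4-C8 joins the oxygen to the chlorine-bearing alkene carbon. C7-N9, a triple bond as drawn, is a double bond in the product, and C5-C8 drops to a single bond. At the saddle point the reacting atoms C7, N9, O4, C8 and C5 form a ring of five atoms. The product has a new five-membered ring, fused to the six-membered ring along C5-C8, and N9 and O4 carry no formal charge in it. C7 now bears the methyl group, C5 and a double bond to N9. C8 now bears the chlorine, O4, C5 and a carbonyl carbon, and C5 bears its hydrogen, C7, C8 and the other carbonyl carbon. Electronic energies in the gas phase, barriers from the separated molecules; both levels on geometries from B3LYP-D3(BJ)/def2-SVP. -8.7 kcal/mol: by so much this step's barrier moves from B3LYP/def2-SVP, 12.4 kcal/mol, to B3LYP-D3(BJ)/def2-SVP, 3.7 kcal/mol. For that change the class's median is -7.7 kcal/mol over 1,455 steps computed alike; eight of ten lie between -9.1 kcal/mol and -6.3 kcal/mol; this step lies inside that span. The barrier at B3LYP/def2-SVP with the class's median added came within 1.4 kcal/mol of the barrier at B3LYP-D3(BJ)/def2-SVP in eight of ten or more of these steps: allow for as much on a next step of the class. On this step itself 12.4 kcal/mol with the median added gives 4.7 kcal/mol, 1.0 kcal/mol from the 3.7 kcal/mol at B3LYP-D3(BJ)/def2-SVP: within that allowance; with nothing added the two barriers lie 8.7 kcal/mol apart; this step is one of the 1,455 steps counted.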